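What a forecaster could see in this case was the drawn reaction, the bonds that change, the level, the medium and what was asked; the numbers of the calculation stayed hidden from it. The reaction as drawn is `N#CC[N:7]=[N+:2]=[N-:6].CC(C)(C)O[C:4](C)=[CH2:3]>>CC(C)(C)O[C@@:4]1(C)[N:6]=[N:2][N:7](CC#N)[CH2:3]1`. As drawn, from left to right, this step is a 1,3-dipolar cycloaddition of an azide to an alkene. Partner A is `N#CC[N:7]=[N+:2]=[N-:6]`, which bears N2, N6 and N7, and partner B is `[CH2:3]=[C:4](C)OC(C)(C)C`, which bears C3 and C4.

In the drawing, N7 carries the cyanomethyl group, N2 is the middle nitrogen and N6 is the terminal nitrogen of partner A. C3 is the methylene end of partner B, and C4 carries a methyl group and the tert-butoxy group. The bonds N7-C3 and N6-C4 form, while C3-C4 and N7-N2 each drop to a single bond. The product ring has five atoms, in the sequence C4, N6, N2, N7 and C3.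

The forecaster reasoned that the tert-butoxy group on C4 would push density onto C3, which should make C3 the nucleophilic carbon. It expected the cyanomethyl group on N7 to withdraw density from partner A, so the main interaction should run from partner B toward partner A. The forecaster expected N7-C3 to be clearly the shorter forming bond at the transition state. It reasoned that N6-C4 would stay longer because C4 should be the less nucleophilic carbon and its two groups would hold the approaching nitrogen off. The forecaster reasoned that the barrier would carry the cost of bending the azide and a penalty for joining two molecules into one. It thought that the pairing of these partners should ease the electronic part, but it judged that this ring closure would be the less favourable of the two and that the quaternary centre at C4 would add to the cost. The forecaster concluded that the transition state should sit centrally between reactants and product, with one bond partly formed and the other still long.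

The calculation takes up the geometry of the saddle point, which has a single imaginary frequency of 381i cm-1. The contact at the methylene end of partner B shows an N7-C3 distance of 2.13 Å at the transition state. The forecast of 2.12 Å for N7-C3 came out 0.01 Å too short, which counts as a hit. At the carbon bearing the tert-butoxy group, the optimised structure has an N6-C4 distance of 2.15 Å. The forecast of 2.40 Å for N6-C4 came out 0.25 Å too long. At the close of the path the ring has an N7-C3 distance of 1.46 Å at the product end of the path and an N6-C4 distance of 1.51 Å.

How far have the bonds come at the saddle point? Here by bond order is meant the Wiberg bond order in the IAO basis, by charge the IAO charge, at B3LYP-D3(BJ)/def2-SVP. The new contacts appear as N7-C3 with a bond order of 0.35 at the transition state and N6-C4 with a bond order of 0.34. The bonds of the two partners stand as C3-C4 with a bond order of 1.42, N7-N2 with a bond order of 1.37 and N2-N6 with a bond order of 2.06. Followed over its whole length, along the path the bonds change in one stage. The two forming bonds have made 36% of their change in bond order on average at the transition state. The blind forecast that the transition state would be central does not hold: this is an early transition state.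

The frontier orbitals of the separate partners come next. Of their two possible pairings, the gap from the HOMO of partner B to the LUMO of partner A at B3LYP-D3(BJ)/def2-SVP, 4.4 eV, is smaller than the gap from the HOMO of partner A to the LUMO of partner B at B3LYP-D3(BJ)/def2-SVP, 8.8 eV. Charge passes between the molecules as they meet: partner A has taken up 0.17 e of charge at the transition state.

The remaining questions concern energy. For these, unless the sentence names something else, read every energy as free energy (low modes after Grimme, 1 M) at ωB97M-V/def2-TZVP on geometries from B3LYP-D3(BJ)/def2-SVP in the gas phase and every barrier as measured from the separated molecules. The cost of reshaping each molecule can be set apart from what the two gain from each other. Here the electronic distortion energy of partner B at B3LYP-D3(BJ)/def2-SVP in the gas phase, 9.8 kcal/mol, is smaller than that of partner A, 26.3 kcal/mol. In the balance of these terms, the 26.3 kcal/mol of electronic energy to distort partner A, the 9.8 kcal/mol of electronic energy to distort partner B and the electronic interaction energy of -19.5 kcal/mol between them add up to the barrier of 16.6 kcal/mol in electronic energy above the separated molecules at B3LYP-D3(BJ)/def2-SVP in the gas phase. For the step from end to end, the calculation arrives at a -15.3 kcal/mol reaction energy between the separate, relaxed molecules of the two sides, in free energy (low modes after Grimme, 1 M) at ωB97M-V/def2-TZVP//B3LYP-D3(BJ)/def2-SVP in the gas phase. The climb to the saddle point comes out as a barrier that comes to 37.2 kcal/mol above the separated molecules, in free energy (low modes after Grimme, 1 M) at ωB97M-V/def2-TZVP//B3LYP-D3(BJ)/def2-SVP in the gas phase. The blind forecast of 27.0 kcal/mol for the barrier in free energy (low modes after Grimme, 1 M) above the separated molecules at ωB97M-V/def2-TZVP//B3LYP-D3(BJ)/def2-SVP in the gas phase came out 10.2 kcal/mol too low.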